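`Fc1ccccc1Cn1cc([C:5](C2CC2)=[O:4])c2ccccc21.[RuH2:3]<-1<-2(<-[P](C)(CC[NH:6]1CC[P]2(C)C)C)<-[C-]#[O+]`

We begin with the ketone: its carbonyl carbon C5, bonded to O4, carries a cyclopropyl group and the five-membered ring of an indole, whose ring nitrogen bears a fluorobenzyl group. Here is the whole step on the board.

`Fc1ccccc1Cn1cc([C:5](C2CC2)=[O:4])c2ccccc21.[RuH2:3]<-1<-2(<-[P](C)(CC[NH:6]1CC[P]2(C)C)C)<-[C-]#[O+]>>Fc1ccccc1Cn1cc([C@@H:5](C2CC2)[O-:4])c2ccccc21.[RuH+:3]<-1<-2(<-[NH:6](CC[P]2(C)C)CC[P]1(C)C)<-[C-]#[O+]`

Structures and energies were produced by OrbMol v2, which is a neural network potential. Now we turn to the metal, which carries H3 and a second hydrogen. In the starting complex Ru3 carries carbon monoxide and an amine pincer with two dimethylphosphino arms. The pincer nitrogen N6 carries H6, and it stays bonded to Ru3 across the drawing. In the end form, C5 holds the former H3 as a new stereocentre, O4 carries a negative charge, and Ru3 carries a positive charge. In kind, the step is a hydride transfer from ruthenium to a carbonyl carbon, which gives an ion pair. As drawn, C5-H3 forms, and Ru3-H3 breaks. The remaining steps of the cycle were not computed.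

The drawing leaves us several questions. Do the partners begin apart or together? How far has H3 travelled at the saddle, and is its path straight or bent? Does H6 already take part there? Does H3 leave the metal entirely at the end? What does the climb cost, and does the end sit above the start?

We take the first minimum, the transition state and the second minimum in turn. At the start the two molecules lie together as a single complex. C5-H3 is 1.61 Å at the saddle point, and Ru3-H3 is 1.75 Å in the transition state. At the saddle point the angle Ru3-H3-C5 comes to 141°. O4···H6 is 1.82 Å in the transition state, and at the transition state N6-H6 comes to 1.03 Å. The angle N6-H6-O4 is 158° at the saddle. O4-C5 is 1.26 Å in the transition structure, and Ru3-N6 reads 2.18 Å at the saddle point. The step ends at an ion pair, in which O4 is held by H6 on N6. At the end H3 still bridges to Ru3, a contact that is not drawn. No bond lengths are given for the start and the end, as too few were checked.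

Then we turn to the energies. OrbMol v2 aims to copy ωB97M-V/def2-TZVPD; a small network taught at this level on similar steps corrected the electronic energies. Zero-point energy is left out of the electronic energies, while a hydrogen moves in this step. Gas-phase electronic energy is meant, counted from the starting form. The step demands a climb of 10.1 kcal/mol to the saddle point. The barrier starts from a single arrangement and conformer of the partners, and a lower one may exist. The step ends 7.0 kcal/mol above its start. We also write down a return barrier of 3.1 kcal/mol.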